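Let us put the step on the board: `CCC(=O)[C:9]([S:1][CH2:8][CH:3]=[CH2:5])=[CH2:7]>>CCC(=O)[C:9](=[S:1])[CH2:7][CH2:5][CH:3]=[CH2:8]`. We read the left side first. C9 carries three things: the propanoyl group, sulfur S1, and the methylene end C7, joined to it by a double bond. S1 carries the allyl chain, with C8 on sulfur, then C3, then the methylene end C5. On the right side C7 and C5 are bonded, and S1 has parted from C8. So C7-C5 forms and S1-C8 breaks. Meanwhile C9-S1 rises to a double bond, C3-C8 rises to a double bond, C7-C9 drops to a single bond and C3-C5 drops to a single bond. The atoms S1, C9, C7, C5, C3 and C8 make up a ring of six atoms, and at the saddle point of the calculation this ring is a chair. As drawn, from left to right, this step is a Claisen-type [3,3]-sigmatropic rearrangement of an allyl vinyl or allyl aryl ether, sulfide or amine.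

What would one expect from the structures alone? The forecaster reasoned that the long and weak bond from S1 to C8 would cost less to break than in the oxygen analogue. It reasoned that a large and polarizable sulfur would accommodate partial charges well. It also expected the propanoyl group on C9 to make C7 a better acceptor for C5. The barrier should then stand somewhat below that of the oxygen analogue. For the reaction energy, the forecaster expected less gain than in the oxygen case, since a carbon-sulfur double bond would be weak. It reasoned that conjugation of that bond with the carbonyl and the strength of the new carbon-carbon bond would push the step downhill. The product should end below the reactant.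

Now we need energies, and we fix their meaning: energies are given in electronic energy at ωB97M-V/def2-TZVP//B3LYP-D3(BJ)/def2-SVP in the gas phase, unless something else is named, and a barrier is counted from the reactant at its lowest located minimum. The calculation gives a barrier in electronic energy above the reactant at its lowest located minimum at ωB97M-V/def2-TZVP//B3LYP-D3(BJ)/def2-SVP in the gas phase that comes to 22.9 kcal/mol. The blind forecast of 26.0 kcal/mol for the barrier in electronic energy above the reactant at its lowest located minimum at ωB97M-V/def2-TZVP//B3LYP-D3(BJ)/def2-SVP in the gas phase was 3.1 kcal/mol too high.

Let us keep the geometries and change the method: the barrier in electronic energy above the reactant at its lowest located minimum in the gas phase, always with the saddle point and the minima on both sides as optimised at B3LYP-D3(BJ)/def2-SVP, comes to 17.0 kcal/mol at B3LYP-D3(BJ)/def2-SVP, 18.0 kcal/mol at B3LYP/6-31G(d), 21.6 kcal/mol at ωB97X-D/def2-SVP and 22.9 kcal/mol at ωB97M-V/def2-TZVP. We take each shift in turn. Going from B3LYP-D3(BJ)/def2-SVP to B3LYP/6-31G(d)//B3LYP-D3(BJ)/def2-SVP, in electronic energy in the gas phase, moves the barrier, counted from the reactant at its lowest located minimum, by 1.0 kcal/mol, which counts as about the same. Next on the board, going from B3LYP-D3(BJ)/def2-SVP to ωB97X-D/def2-SVP//B3LYP-D3(BJ)/def2-SVP, in electronic energy in the gas phase, raises the barrier, counted from the reactant at its lowest located minimum, by 4.6 kcal/mol.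

The continuum models come now. Going from the gas phase to a conductor-like polarizable continuum model of acetonitrile at B3LYP-D3(BJ)/def2-SVP, in electronic energy, moves the barrier, counted from the reactant at its lowest located minimum, by 0.0 kcal/mol, which counts as about the same. Staying with that solvent, going from the gas phase to the SMD (solvation model based on density) continuum model of acetonitrile at B3LYP-D3(BJ)/def2-SVP, in electronic energy, moves the barrier, counted from the reactant at its lowest located minimum, by 0.5 kcal/mol, which counts as about the same. We turn to the second solvent: going from the gas phase to a conductor-like polarizable continuum model of toluene at B3LYP-D3(BJ)/def2-SVP, in electronic energy, moves the barrier, counted from the reactant at its lowest located minimum, by 0.1 kcal/mol, which counts as about the same. Finally, going from the gas phase to the SMD (solvation model based on density) continuum model of toluene at B3LYP-D3(BJ)/def2-SVP, in electronic energy, moves the barrier, counted from the reactant at its lowest located minimum, by 0.7 kcal/mol, which counts as about the same.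

Where does the step lead? We start from a reaction energy of -5.2 kcal/mol in electronic energy between the minima at the two ends of the path at B3LYP-D3(BJ)/def2-SVP in the gas phase. We then write down a reaction energy of -2.3 kcal/mol in electronic energy between the minima at the two ends of the path at ωB97M-V/def2-TZVP//B3LYP-D3(BJ)/def2-SVP in the gas phase. We add a reaction energy of -2.2 kcal/mol in electronic energy between the separate, relaxed molecules of the two sides at ωB97M-V/def2-TZVP//B3LYP-D3(BJ)/def2-SVP in the gas phase. The blind forecast of -6.0 kcal/mol for the reaction energy in electronic energy between the separate, relaxed molecules of the two sides at ωB97M-V/def2-TZVP//B3LYP-D3(BJ)/def2-SVP in the gas phase was 3.8 kcal/mol too low.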